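Notes to self on this step. Start at the reactant end: two separate molecules, every drawn bond still in place. As drawn, the step is `[cH:2]1[cH:10][cH:7][n:3][n:1][cH:6]1.CN(C)C(=O)[C:9](C)=[CH2:11]>>CN(C)C(=O)[C@:9]1(C)[C@H:6]2[CH:2]=[CH:10][C@H:7]([N:3]=[N:1]2)[CH2:11]1`.

As drawn, from left to right, this step is a Diels-Alder reaction of an azine with an alkene.

The azine is a six-membered ring with its two nitrogens, N1 and N3, next to each other. C6 is bonded to N1 and C7 to N3. C2 sits on C6, C10 sits on C7, and C2 and C10 are bonded to each other, which closes the ring. The alkene has a methylene carbon, C11, double-bonded to C9, and C9 carries a methyl group and the dimethylamide group.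

Now compare the two sides of the drawing. Two bonds form: C7-C11 and C6-C9. So the methylene carbon ends up on C7, and C9, with both of its groups, ends up on C6. C11-C9 drops to a single bond. N3-N1 rises to a double bond, and so does C2-C10. The ring bonds C7-N3, N1-C6, C10-C7 and C2-C6 drop to single bonds. In the product, C6 and C7 each keep one hydrogen and are linked by three bridges of two atoms each: N1 and N3, C2 and C10, C9 and C11.

For the numbers, the level is B3LYP-D3(BJ)/def2-SVP in the gas phase and the energies are given in electronic energy, unless something else is named; a barrier is counted from the complex of the two partners. Also, the bond orders are of Wiberg's kind, in the IAO basis.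

How long are C7-C11 and C6-C9 in the middle of the stretch, and where does the energy stand there? 50% into the stretch of the path in which the bonds change, the electronic energy at B3LYP-D3(BJ)/def2-SVP in the gas phase stands at 35.1 kcal/mol above the complex of the two partners; C7-C11 is 2.05 Å long (bond order 0.44), C6-C9 is 2.25 Å long (0.32).

Where does the transition state lie? The transition state lies at 54% of the stretch of the path in which the bonds change.

How high is it? The calculation gives a barrier of 35.4 kcal/mol in electronic energy above the complex of the two partners at B3LYP-D3(BJ)/def2-SVP in the gas phase. Beside that stands a barrier of 37.5 kcal/mol in electronic energy above the complex of the two partners at ωB97M-V/def2-TZVP//B3LYP-D3(BJ)/def2-SVP in the gas phase.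

How far have the two forming bonds changed at the transition state? The two forming bonds have made 47% of their change in bond order at the transition state, on average: by that measure (under 40% early, over 60% late) it is central; where it lies on the way, in per cent of the stretch, is another measure. Along the path the bonds change in one stage.

Next stop, the same pair of bonds again: C7-C11 and C6-C9. 95% into the stretch of the path in which the bonds change, the electronic energy at B3LYP-D3(BJ)/def2-SVP in the gas phase stands at 16.5 kcal/mol above the complex of the two partners; C7-C11 is 1.61 Å long (bond order 0.91), C6-C9 is 1.78 Å long (0.81).

The point at 95% of that stretch is not the path's end: its energy stands 6.4 kcal/mol above the minimum at the product end of the path. The calculation gives a reaction energy in electronic energy between the minima at the two ends of the path at B3LYP-D3(BJ)/def2-SVP in the gas phase that comes to 10.1 kcal/mol. For steps of this kind the more reliable ωB97M-V/def2-TZVP puts the reaction energy about 6 kcal/mol lower than B3LYP-D3(BJ)/def2-SVP does, which would make it about +4 kcal/mol for this step.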